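`Fc1ccccc1[C:2]#[N+:7][S-:3].CS[C:6]#[C:4]C`

You have two bonds to make and none to break in this step, C2-C6 and S3-C4: `Fc1ccccc1[C:2]#[N+:7][S-:3].CS[C:6]#[C:4]C>>CS[c:6]1[c:2](-c2ccccc2F)[n:7][s:3][c:4]1C`. As drawn, from left to right, this step is a 1,3-dipolar cycloaddition of a nitrile sulfide to an alkyne. What do you have on the left? `Fc1ccccc1[C:2]#[N+:7][S-:3]` is the nitrile sulfide: C2 carries an ortho-fluorophenyl group and is triple-bonded to N7, N7 carries the formal plus charge, and S3, bonded to N7, carries the formal minus charge. The other reactant, `C[C:4]#[C:6]SC`, is the alkyne: C6 and C4 are joined by a triple bond, with a methylthio group on C6 and a methyl group on C4. And on the right? `CS[c:6]1[c:2](-c2ccccc2F)[n:7][s:3][c:4]1C` is an isothiazole, a single neutral molecule with a five-membered ring. Who brings what to that ring? The nitrile sulfide brings C2, N7 and S3, and the alkyne brings C6 and C4. Walk round it and you meet C6, C2, N7, S3 and C4, then C6 again. Which end meets which? C2, the carbon end of the nitrile sulfide, is joined to C6, the alkyne carbon with the methylthio group on it. S3, the sulfur end, is joined to C4, the alkyne carbon with the methyl group on it. And the two triple bonds? C2-N7 and C6-C4 are triple on the left, and on the right each is drawn as a bond of the ring. A reaction energy is the difference between the separate, relaxed molecules of the two sides; the comparison is of electronic energies in the gas phase; both levels are run on one set of geometries, from B3LYP-D3(BJ)/def2-SVP. For this step the calculation gives a reaction energy of -77.7 kcal/mol at B3LYP-D3(BJ)/def2-SVP and of -74.0 kcal/mol at B3LYP-D3(BJ)/def2-TZVP, a shift of +3.7 kcal/mol. Within the class, over 396 counted steps, the shift has a median of +3.0 kcal/mol, eight of ten from +1.8 kcal/mol to +4.3 kcal/mol; this step is among those counted and lies inside that span. For a further step in this class, the estimate of the reaction energy at B3LYP-D3(BJ)/def2-TZVP is the value at B3LYP-D3(BJ)/def2-SVP plus 3.0 kcal/mol; 1.3 kcal/mol is the margin, as far as that span reaches from the median; the margin tells how well the one level can stand in for the other in this class, not how accurate either is. Applied to this step, the rule turns -77.7 kcal/mol into -74.7 kcal/mol (plus 3.0 kcal/mol), where B3LYP-D3(BJ)/def2-TZVP gives -74.0 kcal/mol, 0.7 kcal/mol away, inside the margin. On the same geometries the more reliable ωB97M-V/def2-TZVP gives this step a reaction energy of -85.1 kcal/mol.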